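The bonds that have to be made and broken are read from the reaction as drawn, `[H]/[N:7]=[CH:3]/[C:6](C)=[CH2:2].C=[CH:5]O>>C=[C:5](O)[CH2:2]/[C:6](C)=[CH:3]\[NH2:7]`. Sorted by what happens to the bonds, this step stands with steps that start from two molecules, from a public data set, recomputed alike, in which likewise a carbon-carbon bond forms, a hydrogen-nitrogen bond forms, a carbon-hydrogen bond breaks, a carbon-carbon single bond becomes a double bond, a carbon-carbon double bond becomes a single bond and a carbon-nitrogen double bond becomes a single bond. Of a structure only the changing bonds, and which of them have an atom in common, decide on membership; 9 non-hydrogen atoms is the largest member's size. C2-C5 forms and N7-H5 forms, while C5-H5 breaks. Three bonds along the chain from N7 to C2 change their order: N7-C3 drops to a single bond, C6-C3 rises to a double bond, and C2-C6 drops to a single bond. One molecule is an unsaturated imine: N7 carries one hydrogen and is double-bonded to C3, C3 carries one hydrogen and is singly bonded to C6, and C6 carries a methyl group and is double-bonded to the methylene end C2. The other molecule is vinyl alcohol, whose C5 carries the hydroxyl group and the hydrogen H5 and is double-bonded to a methylene carbon. At the saddle point the reacting atoms C2, C5, H5, N7, C3 and C6 form a ring of six atoms. The product is one open-chain molecule in which C2 is a methylene group linking C5 and C6, C5 bears no hydrogen, and N7 is an amino group on C3. Both barriers are electronic energies in the gas phase, counted from the separated molecules, on geometries from B3LYP-D3(BJ)/def2-SVP. This step's barrier is 34.7 kcal/mol at B3LYP-D3(BJ)/def2-SVP and 42.9 kcal/mol at ωB97M-V/def2-TZVP: it moves by +8.2 kcal/mol. Eight of ten of the 51 steps of its class computed alike show a move between +6.2 kcal/mol and +9.9 kcal/mol, with a median of +7.4 kcal/mol: this step lies inside that span. What carries over to a next step computed alike is the barrier at B3LYP-D3(BJ)/def2-SVP plus the class's median, with an allowance of 2.5 kcal/mol, as an estimate of the barrier at ωB97M-V/def2-TZVP: of the steps counted, eight of ten or more bear that out. 8.2 kcal/mol is this step's miss with nothing added, 0.8 kcal/mol its miss with the median added (34.7 kcal/mol gives 42.1 kcal/mol, against 42.9 kcal/mol at ωB97M-V/def2-TZVP); the second is within the allowance. The 51 steps counted include this step.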